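The ring of reacting atoms at the saddle point has six members and is endo in shape, and its atoms can be read off the reaction as drawn: `O=S(=O)(c1ccccc1)/[CH:6]=[CH:2]/[CH:4]=[CH2:3].FC[CH:5]=[O:7]>>O=S(=O)(c1ccccc1)[C@H:6]1[CH:2]=[CH:4][CH2:3][C@@H:5](CF)[O:7]1`. As drawn, from left to right, this step is a hetero-Diels-Alder reaction of a diene with a heterodienophile. The chain of the diene runs C6, C2, C4, C3, with the phenylsulfonyl group on C6 and a methylene end at C3. The partner contributes the carbonyl pair C5 and O7, and C5 carries the fluoromethyl group. Joining C3 to C5 and C6 to O7 closes the ring of the product, which holds one oxygen and five carbons. Two bonds form, C3-C5 and C6-O7. C4-C2 rises to a double bond, while C3-C4, C2-C6 and C5-O7 each drops to a single bond.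

The structures of the saddle point and of the minima on both sides were optimised at B3LYP-D3(BJ)/def2-SVP. Every other level below is a single point on those geometries. The setting, unless another is named: electronic energy, B3LYP-D3(BJ)/def2-SVP, the gas phase, with a barrier measured from the separated molecules. How high is the barrier of this step, and how far does the number differ from level to level? Which way does each other level shift it, and by how much? What does the dispersion term do to it? That term belongs to the geometry's own level, and it comes in ahead of the others. At B3LYP-D3(BJ)/def2-SVP, in electronic energy, the D3(BJ) dispersion term lowers the barrier, counted from the separated molecules, by 9.4 kcal/mol. Three further levels each bring a shift of their own. Taking them one by one, from B3LYP-D3(BJ)/def2-SVP to M06-2X/6-31G(d)//B3LYP-D3(BJ)/def2-SVP the barrier, counted from the separated molecules, rises by 3.4 kcal/mol; both barriers are in electronic energy in the gas phase. With the next, from B3LYP-D3(BJ)/def2-SVP to ωB97M-V/def2-TZVP//B3LYP-D3(BJ)/def2-SVP the barrier, counted from the separated molecules, rises by 7.4 kcal/mol; both barriers are in electronic energy in the gas phase. Finally, from B3LYP-D3(BJ)/def2-SVP to ωB97X-D/def2-TZVP//B3LYP-D3(BJ)/def2-SVP the barrier, counted from the separated molecules, rises by 9.3 kcal/mol; both barriers are in electronic energy in the gas phase. With the shifts in hand, the barriers themselves come next. Keeping the structures of the saddle point and of the minima on both sides as B3LYP-D3(BJ)/def2-SVP gave them, the barrier in electronic energy above the separated molecules in the gas phase is 16.5 kcal/mol at B3LYP-D3(BJ)/def2-SVP, 25.9 kcal/mol at B3LYP/def2-SVP, 19.9 kcal/mol at M06-2X/6-31G(d), 23.9 kcal/mol at ωB97M-V/def2-TZVP and 25.8 kcal/mol at ωB97X-D/def2-TZVP.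

Now the reaction energies, in the same order of levels, starting from the geometry's own. The two sides of the step are separated by a reaction energy of -34.4 kcal/mol at B3LYP-D3(BJ)/def2-SVP in the gas phase, in electronic energy, between the separate, relaxed molecules of the two sides. Next in the order stands a reaction energy of -25.3 kcal/mol at B3LYP/def2-SVP//B3LYP-D3(BJ)/def2-SVP in the gas phase, in electronic energy, between the separate, relaxed molecules of the two sides. Third stands a reaction energy of -38.0 kcal/mol at M06-2X/6-31G(d)//B3LYP-D3(BJ)/def2-SVP in the gas phase, in electronic energy, between the separate, relaxed molecules of the two sides. Fourth stands a reaction energy of -29.8 kcal/mol at ωB97M-V/def2-TZVP//B3LYP-D3(BJ)/def2-SVP in the gas phase, in electronic energy, between the separate, relaxed molecules of the two sides. The last entry is a reaction energy of -27.9 kcal/mol at ωB97X-D/def2-TZVP//B3LYP-D3(BJ)/def2-SVP in the gas phase, in electronic energy, between the separate, relaxed molecules of the two sides.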